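A: Start with the ring as drawn, `O=[C:6]1[C:8](=O)[C@H:7](O)[NH:2]1`. It is a four-membered ring of N2, C6, C8 and C7. C6 and C8 each carry a carbonyl oxygen, C7 carries a hydroxyl group and a hydrogen, and N2 carries a hydrogen and is bonded to C6 and to C7.

B: And the products?

A: `O=[C:8]=[CH:7]O` and `O=[C:6]=[NH:2]`. So the ring is cut across: C6-C8 breaks and C7-N2 breaks. C7-C8 rises to a double bond, and N2-C6 rises to a double bond as well. No new bond forms.

B: What would one expect from the structures alone?

A: The forecaster reasoned that the two breaking bonds are not equivalent. It reasoned that stretching C7-N2 would leave positive character on C7, which the hydroxyl oxygen should stabilise, and negative character on N2, which the carbonyl group at C6 should take up. The forecaster thought the same kind of cleavage across C6-C8 would be less favourable, since C8 would have to carry acyl-anion character. So C7-N2 was expected to change before C6-C8.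

B: Through a single saddle point?

A: Yes, but the forecaster pictured two stages through that one saddle, with a charge-separated stretch that would come before the second bond gives way. It expected the saddle to be central. For the barrier, the forecaster argued that the opening of the small ring and the help from the hydroxyl and amide groups should ease the cost of cleaving two bonds.

B: Then follow the path. Conventions before anything else.

A: For the energies, unless something else is named, an energy here is an electronic energy at B3LYP-D3(BJ)/def2-SVP in the gas phase, and a barrier is counted from the minimum at the reactant end of the path. For the bonds, charges are IAO charges and bond orders are Wiberg bond orders in the IAO basis.

B: Look at the middle of the stretch. Where do the two ring bonds stand there?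

A: In the calculation, at 49% of the stretch of the path in which the bonds change the electronic energy at B3LYP-D3(BJ)/def2-SVP in the gas phase is 52.2 kcal/mol above the minimum at the reactant end of the path, with C6-C8 at 1.63 Å (bond order 0.75), C7-N2 at 2.33 Å (0.28).

B: Where is the top?

A: The transition state lies at 63% of the stretch of the path in which the bonds change. The climb comes out as a 56.3 kcal/mol barrier in electronic energy above the minimum at the reactant end of the path at B3LYP-D3(BJ)/def2-SVP in the gas phase. A single-point energy on the same geometries gives a 62.0 kcal/mol barrier in electronic energy above the minimum at the reactant end of the path at ωB97M-V/def2-TZVP//B3LYP-D3(BJ)/def2-SVP in the gas phase.

B: And the estimate of the height?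

A: On the height, the blind forecast of 38.0 kcal/mol for the barrier in electronic energy above the minimum at the reactant end of the path at B3LYP-D3(BJ)/def2-SVP in the gas phase came out 18.3 kcal/mol too low.

B: Which of the two bonds is further on at the saddle point?

A: C7-N2 is further along than C6-C8 at the transition state. The blind forecast that the transition state would be central does not hold: judged by how far the bond changes have come, the transition state is late.

B: Now the sequence over the whole path.

A: C7-N2 reaches half of its change at 34% of the stretch of the path in which the bonds change, and C6-C8 reaches half of its change at 69% of that stretch. As to the sequence, the blind forecast that C7-N2 would change before C6-C8 along the path holds: along the path C7-N2 changes before C6-C8.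

B: Is there a pause between them?

A: Concerning the course of the path, the forecast that the path would run in two stages does not hold: along the path the bonds change in one stage.

B: Finish at the product end. What is left of the ring between the two fragments?

A: Close to the end, at 96% of the stretch of the path in which the bonds change the electronic energy at B3LYP-D3(BJ)/def2-SVP in the gas phase is 39.9 kcal/mol above the minimum at the reactant end of the path, with C6-C8 at 2.27 Å (bond order 0.10), C7-N2 at 2.60 Å (0.01).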